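What do the drawn structures hand me? I begin with the diene: `C[Si](C)(C)C/[CH:6]=[CH:7]/[CH:3]=[CH2:9]`. C6 carries the trimethylsilylmethyl group. C9 is a bare methylene end. C7 and C3 sit between them and carry one hydrogen each. Now the alkyne: `N#C[C:4]#[CH:8]`. C4 carries the cyano group. C8 carries one hydrogen. So each partner has a substituted end and an unsubstituted end.

Two ends can meet two ends in two ways. That is the fork. I write down one way, the meta path: `C[Si](C)(C)C/[CH:6]=[CH:7]/[CH:3]=[CH2:9].N#C[C:4]#[CH:8]>>C[Si](C)(C)C[C@@H:6]1[CH:7]=[CH:3][CH2:9][C:4](C#N)=[CH:8]1`. Here C9-C4 forms and C6-C8 forms. I write down the other way, the ortho path: `C[Si](C)(C)C/[CH:6]=[CH:7]/[CH:3]=[CH2:9].N#C[C:4]#[CH:8]>>C[Si](C)(C)C[C@@H:6]1[CH:7]=[CH:3][CH2:9][CH:8]=[C:4]1C#N`. Here C9-C8 forms and C6-C4 forms. I count two new bonds on each path. The reacting atoms are the same on both, and only the pairing differs.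

Some changes are shared. C3-C7 rises to a double bond. C9-C3 and C7-C6 drop to a single bond. The triple bond between C4 and C8 ends up as a double bond. At either transition state the reacting atoms form a ring of six atoms.

The products differ in one placement. On the ortho path C4 ends up bonded to C6, so the ring carbon holding the cyano group sits next to the ring carbon holding the trimethylsilylmethyl group. On the meta path C8 stands between those two ring carbons.

What should the structures alone say about the two paths? The forecaster reasoned that the trimethylsilylmethyl group would release electron density into the diene. It reasoned that the remote end C9 would be the richest diene carbon. The forecaster thought that the cyano group would make C8 the most electron-poor alkyne carbon. The forecaster argued that the ortho path would pair those two sites and that the meta path would mismatch both ends. The forecaster judged that the approach of C6 to C4 on the ortho path would count for less than this electronic pairing. The forecaster expected that the ortho path would have the lower barrier, and it guessed a size for the gap.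

Unless the sentence names something else, read every energy as electronic energy at ωB97M-V/def2-TZVP on geometries from B3LYP-D3(BJ)/def2-SVP in the gas phase and every barrier as measured from the separated molecules. The blind forecast that the ortho path would have the lower barrier holds: the barrier in electronic energy above the separated molecules at ωB97M-V/def2-TZVP//B3LYP-D3(BJ)/def2-SVP in the gas phase on the ortho path, 17.1 kcal/mol, is lower than that on the meta path, 18.2 kcal/mol. On the size of the gap, the blind forecast of 2.0 kcal/mol for the gap by which the ortho path would lie below the other, both barriers taken in electronic energy above the separated molecules at ωB97M-V/def2-TZVP//B3LYP-D3(BJ)/def2-SVP in the gas phase, came out 0.9 kcal/mol too large, which counts as a hit.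

I set the two saddle points side by side now. In the calculation, the barrier in electronic energy above the separated molecules at ωB97M-V/def2-TZVP//B3LYP-D3(BJ)/def2-SVP in the gas phase of the meta path lies 1.1 kcal/mol above that of the ortho path. Read as a fork, the ortho path is favoured over the meta path, of the paths computed.

What do the two products add? The reaction energy in electronic energy between the separate, relaxed molecules of the two sides at ωB97M-V/def2-TZVP//B3LYP-D3(BJ)/def2-SVP in the gas phase on the ortho path, -65.7 kcal/mol, and that on the meta path, -64.9 kcal/mol, are about the same.

Now I look inside each transition state. How far have the forming bonds come? For that question, bond orders are Wiberg bond orders in the IAO basis, at B3LYP-D3(BJ)/def2-SVP. I take the ortho path. C9-C8 stands at 40% of its change in bond order at the ortho transition state, and C6-C4 stands at 14% of its change in bond order. I note the sequence there: at the ortho transition state, C9-C8 is further along than C6-C4. Then I take the meta path. C9-C4 stands at 23% of its change in bond order at the meta transition state, and C6-C8 stands at 34% of its change in bond order.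

What about the mean progress on each path? The mean share of their change in bond order that the two forming bonds have made at the ortho transition state, 27%, and that at the meta transition state, 28%, are about the same. And the balance between the two forming bonds? The synchronicity at the ortho transition state, 0.51, is smaller than that at the meta transition state, 0.80. Where on the path do the saddle points stand? The transition state is early in both paths.

One question remains. What do the barriers look like at the level of the geometries? The barrier in electronic energy above the separated molecules at B3LYP-D3(BJ)/def2-SVP in the gas phase on the meta path, 12.7 kcal/mol, is higher than that on the ortho path, 8.8 kcal/mol.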